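`[CH:1]#[N+:3][O-:7].FC(F)(F)/[N:8]=[CH:5]/c1ccccc1>>FC(F)(F)[N:8]1[CH:1]=[N:3][O:7][C@H:5]1c1ccccc1`

`FC(F)(F)[C:1]#[N+:3][O-:7].FC(F)(F)/[N:8]=[CH:5]/c1ccccc1>>FC(F)(F)[C:1]1=[N:3][O:7][C@H:5](c2ccccc2)[N:8]1C(F)(F)F`

Taken from left to right as drawn, each of the two reactions is a 1,3-dipolar cycloaddition of a nitrile oxide to an imine.

One swap separates the two reactions: the hydrogen member carries a hydrogen on C1, and the trifluoromethyl member carries a trifluoromethyl group there. On the left-hand side of each reaction stand two separate molecules. One is the nitrile oxide, a chain of C1, N3 and O7 with a formal plus charge on N3 and a formal minus charge on O7. The other is the imine, identical in both members: N8 carries its own trifluoromethyl group, and C5 carries a phenyl ring. On the right-hand side stands one molecule, with a ring of five atoms running C1, N3, O7, C5, N8, and the formal charges are gone. Two bonds are new in both reactions: C1-N8 and O7-C5. Nothing is cut outright; C1-N3 is triple on the left and double on the right, and N8-C5 drops to a single bond. The changed group sits directly on C1, an atom whose bonds change, on both sides of the drawing. On the left, C1 is the end carbon of the nitrile oxide; on the right, it is the ring carbon between N3 and N8. In the product of the trifluoromethyl member, the changed group and the imine's trifluoromethyl group stand on neighbouring ring atoms, C1 and N8.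

For both members the reaction energy is taken between the separate, relaxed molecules of the two sides, right-hand side less left-hand side; which member has the lower, that is the more negative, reaction energy is said only for differences above 1.0 kcal/mol; the same structures, those optimised at B3LYP-D3(BJ)/def2-SVP, are used at both levels; gas phase and electronic energy are common to the four reaction energies.

The hydrogen member's reaction energy at B3LYP-D3(BJ)/def2-SVP amounts to -33.3 kcal/mol, the trifluoromethyl member's to -34.5 kcal/mol: a difference of 1.2 kcal/mol, and the trifluoromethyl member lies lower.

The reaction energies at B3LYP-D3(BJ)/def2-TZVP are -28.2 kcal/mol (the hydrogen member) and -27.8 kcal/mol (the trifluoromethyl member), 0.4 kcal/mol from each other: no lower member is named.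

The difference, the trifluoromethyl member's reaction energy less the hydrogen member's, is itself a reaction energy: that of a formal exchange, the trifluoromethyl member's reaction run forwards and the hydrogen member's run backwards.

Between B3LYP-D3(BJ)/def2-SVP and B3LYP-D3(BJ)/def2-TZVP the shifts in reaction energy are +5.1 kcal/mol for the hydrogen member, +6.7 kcal/mol for the trifluoromethyl member; the difference reads -1.2 kcal/mol at B3LYP-D3(BJ)/def2-SVP and +0.4 kcal/mol at B3LYP-D3(BJ)/def2-TZVP and so changes by 1.6 kcal/mol.

From 67 reactions of this class 81 pairs were formed and counted: this change of level shifts a reaction energy by 5.4 kcal/mol and the difference within a pair by 0.6 kcal/mol, median sizes; in eight pairs out of ten the difference changes by at most 1.3 kcal/mol; for the 67 pairs that can be ranked at B3LYP-D3(BJ)/def2-SVP, the ranking at B3LYP-D3(BJ)/def2-TZVP is the same in 59, reversed in none and too close to call in 8; this pair was itself counted for the class.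

Given a further pair from this class, take the difference as it stands at B3LYP-D3(BJ)/def2-SVP and use that value at B3LYP-D3(BJ)/def2-TZVP: eight pairs out of ten stay within 1.3 kcal/mol; the lower member stays the lower in 59 of 67 pairs that can be ranked; for a single reaction energy the median shift is 5.4 kcal/mol: at least twice a difference's 0.6 kcal/mol; the counts compare one setting with the other and give no verdict on either level.

This pair: a change of 1.6 kcal/mol in the difference, outside the 1.3 kcal/mol that covers eight pairs in ten; and a ranking is possible at B3LYP-D3(BJ)/def2-SVP (the trifluoromethyl member lower) but not at B3LYP-D3(BJ)/def2-TZVP.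

How often such an estimate holds was counted on some computed cases of the class; for further cases it may hold less often.

With the geometries unchanged, a better level, ωB97M-V/def2-TZVP, gives reaction energies of -39.0 kcal/mol for the hydrogen member and -40.8 kcal/mol for the trifluoromethyl member. By those values the trifluoromethyl member has the lower reaction energy.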